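`C[Si](C)(C)[N:7]=[N+:5]=[N-:3].CO/[CH:1]=[CH:9]/C>>CO[C@H:1]1[N:7]([Si](C)(C)C)[N:5]=[N:3][C@@H:9]1C`

`FC(F)(F)c1ccc([N:7]=[N+:5]=[N-:3])cc1.CO/[CH:1]=[CH:9]/C>>CO[C@@H:1]1[N:7](c2ccc(C(F)(F)F)cc2)[N:5]=[N:3][C@H:9]1C`

Taken from left to right as drawn, each of the two reactions is a 1,3-dipolar cycloaddition of an azide to an alkene.

Both the trimethylsilyl member and the 4-(trifluoromethyl)phenyl member have the same alkene on the left-hand side: C1 and C9 are joined by the double bond, C1 carries a methoxy group and C9 a methyl group. Beside it stands an azide, a chain of three nitrogens, N7, N5 and N3, with a positive formal charge on N5 and a negative one on N3. The right-hand side of each reaction is a single molecule. It has two bonds that the left-hand side lacks: N7-C1 forms and N3-C9 forms. C1-C9 drops to a single bond, and N7-N5 drops to a single bond. The formal charges are gone, and C1, N7, N5, N3 and C9 make up a ring of five atoms.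

The one thing changed is the group on N7. In the trimethylsilyl member it is a trimethylsilyl group, bonded to N7 through silicon. In the 4-(trifluoromethyl)phenyl member it is a benzene ring, bonded to N7 through one ring carbon, with the trifluoromethyl group on the ring carbon straight across from that one. On the left-hand side the group sits on N7, the end of the azide and an atom whose bonds change. On the right-hand side it sits on N7 as well, a ring nitrogen now, bonded to N5 and to C1.

Lower means further towards the negative; at 1.0 kcal/mol or less apart, two reaction energies are too close to call; one definition serves both members: right-hand side less left-hand side, taken between the separate, relaxed molecules of the two sides; the four reaction energies are electronic energies, computed at B3LYP-D3(BJ)/def2-SVP; reactants and products keep their gas-phase structures, and the solvent model is applied to these in a single-point calculation.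

For the reaction energy in the gas phase the calculation returns -24.2 kcal/mol for the trimethylsilyl member and -30.7 kcal/mol for the 4-(trifluoromethyl)phenyl member; the difference comes to 6.5 kcal/mol, and the lower value belongs to the 4-(trifluoromethyl)phenyl member.

The reaction energies in a conductor-like polarizable continuum model of toluene are -24.5 kcal/mol (the trimethylsilyl member) and -31.2 kcal/mol (the 4-(trifluoromethyl)phenyl member); the 4-(trifluoromethyl)phenyl member's reaction energy is the lower of the two, by 6.7 kcal/mol.

The difference, the 4-(trifluoromethyl)phenyl member's reaction energy less the trimethylsilyl member's, is what a formal exchange would cost or give: the 4-(trifluoromethyl)phenyl member's reaction forwards together with the trimethylsilyl member's backwards.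

Putting the conductor-like model of toluene in place of the gas phase shifts the trimethylsilyl member's reaction energy by -0.3 kcal/mol and the 4-(trifluoromethyl)phenyl member's by -0.5 kcal/mol; that takes the difference from -6.5 kcal/mol to -6.7 kcal/mol: a change of 0.2 kcal/mol.

The count for this class covers 837 pairs built from 758 reactions: the median sizes are 0.5 kcal/mol for the shift of a reaction energy and 0.3 kcal/mol for the change of a difference; in eight pairs out of ten the change stays at 0.7 kcal/mol or less; a lower member can be named in the gas phase in 574 pairs: in the conductor-like model of toluene the same member is lower in 541, the other in none, and the call is too close in 33; this pair is one of the pairs counted for the class.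

For a pair of the class that was not counted, the difference in the gas phase is kept as the estimate in the conductor-like model of toluene, with 0.7 kcal/mol either way covering eight cases out of ten; the lower member stays the lower in 541 of 574 pairs that can be ranked; one reaction energy alone shifts by 0.5 kcal/mol in the median, more than the 0.3 kcal/mol of a difference but short of double; the 0.7 kcal/mol reflects how the differences scatter, not how accurate the continuum model is.

The rule, applied to this pair, misses by 0.2 kcal/mol, within the 0.7 kcal/mol allowed; the 4-(trifluoromethyl)phenyl member stays the lower member, in the gas phase and in the conductor-like model of toluene.

How often such an estimate holds was counted on some computed cases of the class; for further cases it may hold less often.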